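`CC[N:9]=[C:1]=NC.[O:7]=[CH:3][OH:5]`

The bonds to be made are N9-H5 and C1-O7, and the bond to be broken is O5-H5, in the reaction `CC[N:9]=[C:1]=NC.[O:7]=[CH:3][OH:5]>>CC[NH:9]/[C:1](=N/C)[O:7][CH:3]=[O:5]`. As drawn, from left to right, this step is an addition of a carboxylic acid to a carbodiimide over a ring of six, giving the O-acylisourea. On the left stand two molecules. The first, `CC[N:9]=[C:1]=NC`, is a carbodiimide with C1 as its central carbon; N9, doubly bonded to C1, carries an ethyl group, and the other nitrogen of the carbodiimide carries a methyl group. The second, `[O:7]=[CH:3][OH:5]`, is formic acid, in which C3 bears one hydrogen, O7 is the carbonyl oxygen and O5 the hydroxyl oxygen, with H5 on O5. On the right stands one molecule, `CC[NH:9]/[C:1](=N/C)[O:7][CH:3]=[O:5]`. The new bond C1-O7 links the central carbon of the former carbodiimide to the former carbonyl oxygen of the acid. The O5-H5 bond is lost, and the new bond N9-H5 puts H5 on the nitrogen that bears the ethyl group. N9-C1 drops to a single bond. O7-C3 drops to a single bond, and C3-O5 rises to a double bond. O5 is now the carbonyl oxygen of the formyl group on O7. Geometries, harmonic frequencies and energies are all computed at B3LYP-D3(BJ)/def2-SVP in the gas phase; the class is one in which two molecules become one; each reaction energy is the difference between the separate, relaxed molecules of the two sides: what the product side has, less what the reactant side has. In electronic energy the reaction energy is -20.9 kcal/mol, with zero-point energy -18.0 kcal/mol: this step's correction comes to +2.9 kcal/mol. Zero-point energy is what vibrations hold even at absolute zero, and the correction is its change from the reactant side to the product side; two molecules end as one, so free motion has turned into further vibrations, and the product side holds more zero-point energy. Leaving the class aside and counting all 30,156 computed steps in which two molecules become one, none larger than 28 non-hydrogen atoms, the corrections have +4.5 kcal/mol as their median, and four in five of them lie from +3.4 kcal/mol to +5.6 kcal/mol; where no class is known, the rule by the count of molecules serves: add 4.5 kcal/mol to the electronic reaction energy and keep a margin of 1.1 kcal/mol. That margin comes from the classes counted, most of them cycloadditions, and holds less often outside them. Within the class, over 71 counted steps, the correction has its median at +2.7 kcal/mol; +2.5 kcal/mol to +3.0 kcal/mol holds four of five; this step's own correction lies inside that range. The reaction energy with zero-point energy of a further step of this class is estimated as its electronic reaction energy plus 2.7 kcal/mol, the margin being 0.3 kcal/mol (how far that range reaches from its median: at least four in five of the counted steps stay within that margin); what the margin covers is the correction's spread, not the error of a reaction energy. For this step the count of molecules alone leads to -16.4 kcal/mol, the calculation to -18.0 kcal/mol: a gap of 1.6 kcal/mol, outside the count's margin of 1.1 kcal/mol. The class's rule on this step: -20.9 kcal/mol plus 2.7 kcal/mol gives -18.2 kcal/mol, which lies 0.2 kcal/mol from the computed -18.0 kcal/mol, inside the class's margin of 0.3 kcal/mol; on this step the class's rule is the closer of the two.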